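A: The forecaster thought first of a hydrogen crossing one edge of a small ring. In `CC[C@H:8]1C[N:6]1C` the hydrogen H8 sits on the ring carbon C8, and the ring nitrogen N6 is bonded directly to that carbon.

B: And the product?

A: The product is `CC[C-:8]1C[NH+:6]1C`. C8-H8 breaks and N6-H8 forms. As drawn, C8 ends with a formal negative charge and N6 with a formal positive one. C8 carries the ethyl group and N6 the methyl group.

B: What did the forecaster make of the geometry?

A: The forecaster reasoned that the hydrogen would have to pass between two atoms already bonded to each other. It expected a tight three-centre arrangement with poor overlap along the way.

B: And of the energy?

A: The forecaster argued that the separated charges would have nothing around them to steady them. It thought the ethyl group would do nothing for a carbanion, and it thought the methyl group on nitrogen would help only slightly. It expected the product to lie high above the amine. Both points together should, in the forecaster's view, give a very large barrier.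

B: Where on the path did it put the saddle point?

A: The forecaster reasoned that a saddle point before so costly a product should look like that product. It expected the bond from carbon to hydrogen to be stretched beyond its normal length, and it expected the bond from nitrogen to hydrogen to be close to its final length.

B: Now the calculation. What shape has the path?

A: According to the calculation, the path has a single stage. The three reacting atoms form a ring of three atoms at the saddle point.

B: Which distances belong to it?

A: The calculation starts from a C8-H8 distance of 1.10 Å at the reactant end of the path. At the saddle point it gives N6-H8 at 1.21 Å and C8-H8 at 1.36 Å at the transition state. The path ends with an N6-H8 distance of 1.03 Å at the product end of the path.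

B: How far have the bonds changed there?

A: A convention comes with that question: the bond orders are of Wiberg's kind, in the IAO basis and the charges are IAO charges, at B3LYP-D3(BJ)/def2-SVP. The calculation finds N6-H8 with a bond order of 0.49 at the transition state and C8-H8 with a bond order of 0.42. By its count, on average the two forming and breaking bonds stand at 57% of their change in bond order.

B: Does charge collect on the carbon?

A: The calculation goes from a charge of -0.02 e on C8 at the reactant end of the path to a charge of -0.19 e on C8 at the transition state.

B: Then the energies. How are they counted?

A: In this way: barriers are counted from the minimum at the reactant end of the path; unless something else is named they are given in electronic energy, in the gas phase, at ωB97M-V/def2-TZVP//B3LYP-D3(BJ)/def2-SVP. The calculation gives a 75.9 kcal/mol barrier in electronic energy above the minimum at the reactant end of the path at ωB97M-V/def2-TZVP//B3LYP-D3(BJ)/def2-SVP in the gas phase. For the whole step it gives a reaction energy of 50.0 kcal/mol in electronic energy between the minima at the two ends of the path at ωB97M-V/def2-TZVP//B3LYP-D3(BJ)/def2-SVP in the gas phase.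

B: Take the guesses one at a time, beginning with the height.

A: On the height, the blind forecast of 72.0 kcal/mol for the barrier in electronic energy above the minimum at the reactant end of the path at ωB97M-V/def2-TZVP//B3LYP-D3(BJ)/def2-SVP in the gas phase came out 3.9 kcal/mol too low.

B: And the place of the saddle point?

A: On that, the blind forecast that the transition state would be late does not hold: the saddle point is central.

B: The two distances remain.

A: For the forming bond, the blind forecast of 1.25 Å for N6-H8 at the transition state came out 0.04 Å too long, which counts as a hit. For the breaking bond, the forecast of 1.45 Å for C8-H8 came out 0.09 Å too long, which counts as a hit.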